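`C[NH:2][NH:9][NH2:8].N[N:4]=[O:7]`

Six reacting atoms make the ring at the saddle point: N2, N9, N8, H8, O7 and N4. I walk round it once, bond by bond, and I start from the drawn molecules.

One reactant is `C[NH:2][NH:9][NH2:8]`, a chain of three nitrogens. N2 carries the methyl group, N9 stands in the middle, and N8 is the end nitrogen that holds H8. The other reactant is `N[N:4]=[O:7]`. Its N4 bears an amino group and a double bond to O7.

Now the changes. N9-N2 breaks and N2-N4 forms. The nitrogen with the methyl group has a new neighbour. N8-H8 breaks and H8-O7 forms. The hydrogen has a new neighbour too. N9-N8 rises to a double bond. N4-O7 drops to a single bond. That is two bonds formed and two broken, all in this one step. I end up with `CNN(N)O` and `[H]/N=N\[H]`.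

I take the saddle point and the minima on both sides as optimised at B3LYP-D3(BJ)/def2-SVP in the gas phase. Two other levels come in as single points on those geometries: M06-2X/def2-TZVP and ωB97M-V/def2-TZVP. What does each of them do to the barrier? How high is the barrier at each level? And how far does the reaction energy differ from level to level?

What follows is electronic energy at B3LYP-D3(BJ)/def2-SVP in the gas phase wherever nothing else is named, with each barrier counted from the separated molecules. I take the shifts ahead of the barriers. Going from B3LYP-D3(BJ)/def2-SVP to M06-2X/def2-TZVP//B3LYP-D3(BJ)/def2-SVP, in electronic energy in the gas phase, raises the barrier, counted from the separated molecules, by 11.8 kcal/mol. On to the second of the two. Going from B3LYP-D3(BJ)/def2-SVP to ωB97M-V/def2-TZVP//B3LYP-D3(BJ)/def2-SVP, in electronic energy in the gas phase, raises the barrier, counted from the separated molecules, by 13.0 kcal/mol.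

Now the barriers themselves. With the saddle point and the minima on both sides kept as optimised at B3LYP-D3(BJ)/def2-SVP, the barrier in electronic energy above the separated molecules in the gas phase comes to 51.5 kcal/mol at B3LYP-D3(BJ)/def2-SVP, 63.3 kcal/mol at M06-2X/def2-TZVP and 64.5 kcal/mol at ωB97M-V/def2-TZVP.

That leaves the two sides of the reaction as separate molecules. At the geometry's own level I write down a reaction energy of 24.3 kcal/mol in electronic energy between the separate, relaxed molecules of the two sides at B3LYP-D3(BJ)/def2-SVP in the gas phase. Beside it I set a reaction energy of 19.6 kcal/mol in electronic energy between the separate, relaxed molecules of the two sides at M06-2X/def2-TZVP//B3LYP-D3(BJ)/def2-SVP in the gas phase. My last entry is a reaction energy of 20.1 kcal/mol in electronic energy between the separate, relaxed molecules of the two sides at ωB97M-V/def2-TZVP//B3LYP-D3(BJ)/def2-SVP in the gas phase.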